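`O=c1o[c:8](C(F)(F)F)[cH:6][cH:4][cH:5]1.FC(F)(F)[C:9]#[CH:1]>>O=C1O[C@:8]2(C(F)(F)F)[CH:6]=[CH:4][C@H:5]1[C:9](C(F)(F)F)=[CH:1]2`

`O=c1o[c:8](C(F)(F)F)[cH:6][cH:4][cH:5]1.CO[C:9]#[CH:1]>>CO[C:9]1=[CH:1][C@@:8]2(C(F)(F)F)OC(=O)[C@@H:5]1[CH:4]=[CH:6]2`

The two reactions drawn here belong to one class: read from left to right, each is a Diels-Alder reaction of a 2-pyrone with an alkyne.

Same in both: the pyrone partner, a six-membered ring of five carbons and one oxygen. Going round the ring: the carbonyl carbon, the ring oxygen, C8, C6, C4, C5, and back to the carbonyl carbon. C8 carries a trifluoromethyl group; C6, C4 and C5 carry one hydrogen each. The other partner is a terminal alkyne in both, with C9 triple-bonded to C1 and one hydrogen on C1.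

The bond changes are shared as well. Two bonds form, C5-C9 and C8-C1, and nothing breaks as drawn. In the ring, C6-C8 drops to a single bond, C5-C4 drops to a single bond, and C4-C6 rises to a double bond. C9-C1 goes from triple to double.

The one difference is the group on C9: the trifluoromethyl member has a trifluoromethyl group there, the methoxy member a methoxy group, bound to C9 through its oxygen. In both members this group stands directly on a reacting atom, one that gains a bond.

Each product is a bridged bicyclic molecule with C8 and C5 as bridgeheads. Three two-atom bridges link them: the ring oxygen with the carbonyl carbon, C6 with C4, and C1 with C9, the last two pairs double-bonded.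

Electronic energy and the gas phase hold for every barrier here; the zero of both barriers is the separated molecules; gaps of 1.0 kcal/mol or less are left uncalled; no structure is optimised anew for either level: the geometries are those of B3LYP-D3(BJ)/def2-SVP.

At B3LYP-D3(BJ)/def2-SVP the barrier is 15.1 kcal/mol for the trifluoromethyl member and 16.8 kcal/mol for the methoxy member; between the two lies a gap of 1.7 kcal/mol, the trifluoromethyl member being the lower.

The trifluoromethyl member comes to a barrier of 19.8 kcal/mol at B3LYP-D3(BJ)/def2-TZVP, the methoxy member to one of 20.4 kcal/mol: the two lie 0.6 kcal/mol apart, too close to call.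

The trifluoromethyl member's barrier moves by +4.7 kcal/mol from B3LYP-D3(BJ)/def2-SVP to B3LYP-D3(BJ)/def2-TZVP, the methoxy member's by +3.6 kcal/mol; taken as the methoxy member's barrier less the trifluoromethyl member's, the gap is +1.7 kcal/mol at B3LYP-D3(BJ)/def2-SVP and +0.6 kcal/mol at B3LYP-D3(BJ)/def2-TZVP, a move of 1.1 kcal/mol.

Among 533 counted pairs that 315 reactions of the class form, barriers move by 3.7 kcal/mol in the median, gaps by 0.5 kcal/mol, each taken without its sign; in eight of ten pairs the gap moves by 1.0 kcal/mol at most; among the 344 pairs with a called gap at B3LYP-D3(BJ)/def2-SVP the order is the same at B3LYP-D3(BJ)/def2-TZVP for 296, the other way round for none and too close to call for 48; this pair is one of those counted.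

As for a further pair of this class, the gap at B3LYP-D3(BJ)/def2-TZVP is usually found within 1.0 kcal/mol of the gap at B3LYP-D3(BJ)/def2-SVP; a single barrier is another matter: its median move, 3.7 kcal/mol, is at least twice the gap's, 0.5 kcal/mol; these numbers are on the change of level alone, not on how true either level is.

With 1.1 kcal/mol, the move of this pair's gap lies beyond the 1.0 kcal/mol that eight of ten keep; the pair's order, called at B3LYP-D3(BJ)/def2-SVP, comes too close to call at B3LYP-D3(BJ)/def2-TZVP.

How often such an estimate holds was counted on some computed cases of the class; for further cases it may hold less often.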